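A: Take the step as drawn: `o1nc(C2CCCC2)c2nc(n[c:9](c12)[O-:6])-c1ccccc1OCC.C=C[CH2:8][Br:3]>>n1oc2[c:9](nc(nc2c1C1CCCC1)-c1ccccc1OCC)[O:6][CH2:8]C=C.[Br-:3]`. O6 carries the formal negative charge and sits on C9, a ring carbon between a ring nitrogen and a carbon of the fused ring. C8 is a methylene carbon that bears Br3 and a vinyl group.

B: Which bonds change as drawn?

A: O6-C8 forms and C8-Br3 breaks. The change drawn is a displacement of halide from an alkyl halide by an aryloxide.

B: What is the barrier, and how does that figure depend on the kind of energy and on where the count begins?

A: For this step, the scale is gas-phase electronic energy, from the separated molecules, unless noted. The energies and coordinates rest on OrbMol v2, which is a neural network potential. The calculation finds a saddle point with a barrier of 2.4 kcal/mol above the isolated molecules, in electronic energy. One initial conformer stands behind the barrier.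

B: That is the bare electronic figure. What about free energy?

A: On the scale of free energy (low modes treated after Grimme, 298 K, 1 atm), the barrier from the separate molecules stands 14.5 kcal/mol higher than in electronic energy. The step then has a barrier of 16.9 kcal/mol above the separated molecules, in free energy.

B: What does the treatment of low modes do?

A: Each vibration's entropy is placed between that of a harmonic oscillator and that of a free rotor, the softer the vibration the closer to the rotor, while zero-point energy and enthalpy stay harmonic.

B: Where else can the count begin?

A: A second count gives a barrier of 13.7 kcal/mol above the complex of both partners, in electronic energy. Counting from the two partners' complex instead of the separate molecules puts 11.3 kcal/mol on the electronic barrier. In free energy, the second count gives a barrier of 14.4 kcal/mol above the complex of both partners, in free energy. The potential aims to copy ωB97M-V with def2-TZVPD.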